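The groups at the reacting atoms can be read off the reaction as drawn, `C[C:9](=[CH2:1])[CH:7]=[O:3].C1C[CH:4]=[CH:5]O1>>C[C:9]1=[CH:7][O:3][C@H:5]2OCC[C@H:4]2[CH2:1]1`. As drawn, from left to right, this step is a hetero-Diels-Alder reaction of a heterodiene with an alkene. The heterodiene `[CH2:1]=[C:9](C)[CH:7]=[O:3]` is an unsaturated aldehyde, and its chain of four reacting atoms runs from the methylene end C1 through C9 and C7 to the carbonyl oxygen O3. C9, an inner atom of that chain, bears a methyl group, and C7 bears the hydrogen of the aldehyde group. The alkene `[CH:4]1=[CH:5]OCC1` is a five-membered cyclic enol ether, with its double bond C4-C5 inside the ring. C5 bears the ring oxygen directly, C4 bears a ring methylene group, and each of these two carbons also bears one hydrogen. Two bonds form, C1-C4 and O3-C5. C1-C9, C7-O3 and C4-C5 each drop to a single bond, and C9-C7 rises to a double bond. The saddle point is endo, with the reacting atoms in a ring of six atoms. The product `C[C:9]1=[CH:7][O:3][C@H:5]2OCC[C@H:4]2[CH2:1]1` holds a new six-membered ring with O3 as its one oxygen, and this ring shares the atoms C4 and C5 with the five-membered ring. C5 now bears two oxygens, O3 and the ring oxygen, and C4 now bears C1. One level throughout, B3LYP-D3(BJ)/def2-SVP, geometries and harmonic frequencies included; 298.15 K, ideal gases at 1 atm each; in this class two molecules meet at the saddle point; each barrier is taken from the separated molecules. From electronic to Gibbs free energy a barrier adds three changes: zero-point energy, thermal enthalpy, and entropy times minus the temperature. This step's barrier is 13.9 kcal/mol in electronic energy and 29.1 kcal/mol in free energy: a correction of +15.2 kcal/mol. +14.2 kcal/mol is the entropy term by itself: where two molecules moved and turned freely, one unit does so at the saddle point, and the rest has become vibration. Four in five of 153 counted steps of the class show a correction from +13.8 kcal/mol to +15.5 kcal/mol, median +14.6 kcal/mol; this step's correction lies inside that range. With only the electronic barrier of a further step in hand: add 14.6 kcal/mol, keep 0.9 kcal/mol as margin; at least four of five counted steps lay inside. For this step the sum is 28.5 kcal/mol, the computed barrier 29.1 kcal/mol: a gap of 0.6 kcal/mol, inside the margin. B3LYP-D3(BJ)/def2-SVP puts this step's electronic barrier too low: on the same geometries ωB97M-V/def2-TZVP gives 21.5 kcal/mol.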